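Question: for the step `[O:7]=[CH2:4].CN(C)[C:3](O)([OH:9])[CH2:8]C>>CN(C)[C:3](O)=[O:9].C[CH2:8][CH2:4][OH:7]`, which bonds change, how far does its barrier differ between two kinds of calculation, and what is to be allowed for on a next step of its class?

C4-C8 and O7-H9 have to be made; C8-C3 and H9-O9 have to be broken. A carbon-carbon bond forms, a hydrogen-oxygen bond forms, a carbon-carbon bond breaks, a hydrogen-oxygen bond breaks, a carbon-oxygen single bond becomes a double bond and a carbon-oxygen double bond becomes a single bond: this pattern the step shares with the other members of its class, steps that start from two molecules, all from a public data set, all recomputed alike. Of a structure only the changing bonds, and which of them have an atom in common, decide on membership; 10 non-hydrogen atoms is the largest member's size.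

One molecule is formaldehyde: C4 carries two hydrogens and a double bond to O7. The other molecule is a diol on a chain of three carbons, with both hydroxyl groups and a dimethylamino group on the end carbon, C3. The four groups on C3 are the hydroxyl oxygen O9 with its hydrogen H9, another hydroxyl group, the dimethylamino group and an ethyl group attached through its methylene carbon C8. C8 carries two hydrogens and a methyl group. Both molecules are neutral as drawn. C8 exchanges C3 for C4 as its bonding partner, and H9 exchanges O9 for O7. C3-O9 rises to a double bond, and C4-O7 drops to a single bond. At the saddle point the reacting atoms form a ring of six atoms, running from C3 through C8, C4, O7, H9 and O9 back to C3. The products are dimethylcarbamic acid, in which C3 now bears the carbonyl oxygen O9, a hydroxyl group and the dimethylamino group, and the straight-chain alcohol propanol, in which C4 now bears the ethyl group through C8, two hydrogens and the hydroxyl group of O7 and the former H9.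

The geometries come from B3LYP-D3(BJ)/def2-SVP; the barriers, electronic energies in the gas phase, count from the separated molecules. The barrier of this step: 53.6 kcal/mol at M06-2X/def2-TZVP; 55.2 kcal/mol at ωB97M-V/def2-TZVP; the move, +1.6 kcal/mol. The class's own record, 119 steps computed alike: a median move of +1.4 kcal/mol, eight of ten from -0.2 kcal/mol to +2.2 kcal/mol: this step lies inside that span. A median move of +1.4 kcal/mol is less than the scatter around it: the allowance counts for more than the median; for a next step of this class computed alike, add the class's median to its barrier at M06-2X/def2-TZVP and allow 1.6 kcal/mol either way for the barrier at ωB97M-V/def2-TZVP: in the class itself that held for eight of ten or more of the steps. Taken as it is, this step's barrier at M06-2X/def2-TZVP misses the one at ωB97M-V/def2-TZVP by 1.6 kcal/mol; once the median is added the distance is 0.2 kcal/mol (the sum: 55.0 kcal/mol): within the allowance. This step is one of the 119 steps counted.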